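The bonds to be made and broken stand in `CS[C:3](=[S:7])[O:4][C@@:1](C)(Cc1ccco1)[CH3:6]>>CS[C:3]([SH:7])=[O:4].C[C:1](Cc1ccco1)=[CH2:6]`: H6-S7 forms, while H6-C6 and C1-O4 break. As drawn, from left to right, this step is a Chugaev elimination. The reactant, `CS[C:3](=[S:7])[O:4][C:1](C)([CH3:6])Cc1ccco1`, is a xanthate. Its C3 carries a methylthio group, a double bond to S7 and a single bond to O4, and O4 links C3 to C1. Besides O4, C1 bears three carbon substituents: a methyl group, the methyl group C6 that holds H6, and a methylene group attached to a furan ring at the ring carbon next to the ring oxygen. Two molecules stand on the product side. One is `CS[C:3](=[O:4])[SH:7]`, in which O4-C3 rises to a double bond and C3-S7 drops to a single bond, with S7 now a thiol sulfur. The other is the alkene `[CH2:6]=[C:1](C)Cc1ccco1`, in which C6-C1 rises to a double bond, with C6 as its terminal methylene end and C1 bearing the methyl group and the furylmethyl group. At the transition state, the reacting atoms H6, S7, C3, O4, C1 and C6 form a ring of six atoms. One set of geometries, optimised at B3LYP-D3(BJ)/def2-SVP, serves both levels; all energies are electronic energies in the gas phase; reaction energies are differences between the separate, relaxed molecules of the two sides. For this step the calculation gives a reaction energy of 17.4 kcal/mol at B3LYP-D3(BJ)/def2-SVP and of 14.3 kcal/mol at ωB97M-V/def2-TZVP: a shift of -3.1 kcal/mol. Within the class, over 148 counted steps, the median shift is -2.2 kcal/mol and eight of ten fall between -3.2 kcal/mol and -0.7 kcal/mol; among those counted, this step lies inside that span. For a further step of this class, the estimate of the reaction energy at ωB97M-V/def2-TZVP is the value at B3LYP-D3(BJ)/def2-SVP less 2.2 kcal/mol, usually to within 1.5 kcal/mol, as far as that span reaches from the median; that margin is on the change of level alone. Applied to this step, the rule turns 17.4 kcal/mol into 15.2 kcal/mol (less 2.2 kcal/mol), where ωB97M-V/def2-TZVP gives 14.3 kcal/mol, a gap of 0.9 kcal/mol, inside the margin.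

How often such an estimate holds was counted on some computed cases of the class; for further cases it may hold less often.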